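Question: follow the addition of `C#CBr` to `CC(=O)C(C)=[N+]=[N-]` along its computed path and say where the transition state lies, what its barrier is, and what the lengths and bond orders of the two new bonds are along the way.

Answer. Begin at the reactant end, with both molecules still as drawn. In `CC(=O)[C:5](C)=[N+:8]=[N-:9]` the carbon C5 carries a methyl group and an acetyl group and is joined by a double bond to N8, which bears the formal positive charge; N8 is joined in turn by a double bond to the terminal N9, which bears the formal negative charge. In `Br[C:7]#[CH:3]` a triple bond links C7, the carbon with the bromine, to C3, the carbon with the hydrogen. The product is `CC(=O)[C@@:5]1(C)[N:8]=[N:9][C:7](Br)=[CH:3]1`, a ring of five atoms as drawn. To reach it, C5-C3 forms and N9-C7 forms. C5-N8 drops to a single bond, and C3-C7 drops to a double bond. C5 ends with four single bonds, to the methyl group, the acetyl group, N8 and C3. The bromine stays on C7, which ends next to N9. At the transition state the reacting atoms C5, N8, N9, C7 and C3 form a ring of five atoms, and the acetyl carbonyl group is s-trans to the C5-N8 bond.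

Three things are open. How many stages does the path have? Where on it does the transition state come, and how high? How long are the two new bonds, and what are their bond orders, on either side of the top?

Two conventions come before the numbers. On the energies, what follows is electronic energy at B3LYP-D3(BJ)/def2-SVP in the gas phase wherever nothing else is named, with each barrier counted from the complex of the two partners. On the bonds, by bond order is meant the Wiberg bond order in the IAO basis, by charge the IAO charge.

As to the stages, the path has a single stage.

Now walk the path from the reactant side and look at the two gaps that have to close, the one between C5 and C3 and the one between N9 and C7. The calculation finds that 25% into the stretch of the path in which the bonds change, the electronic energy at B3LYP-D3(BJ)/def2-SVP in the gas phase stands at 17.9 kcal/mol above the complex of the two partners; C5-C3 is 2.31 Å long (bond order 0.21), N9-C7 is 2.37 Å long (0.18).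

The next thing to locate is the top itself. On the same scale, the transition state comes at 31% of the stretch of the path in which the bonds change. Judged by how far the bond changes have come, the transition state is early. Its height in the optimised structures comes out as an 18.5 kcal/mol barrier in electronic energy above the complex of the two partners at B3LYP-D3(BJ)/def2-SVP in the gas phase. A single-point energy on the same geometries yields a 20.2 kcal/mol barrier in electronic energy above the complex of the two partners at ωB97M-V/def2-TZVP//B3LYP-D3(BJ)/def2-SVP in the gas phase.

Beyond the top, each new bond can be asked where its own midpoint lies. For the carbon-carbon bond, C5-C3 is half changed at 46% of the stretch of the path in which the bonds change; for the nitrogen-carbon bond, N9-C7 is half changed at 54% of that stretch.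

What remains is a look at the product side of the path, again at the two new bonds and at the energy there. Computed for that region, 75% into the stretch of the path in which the bonds change, the electronic energy at B3LYP-D3(BJ)/def2-SVP in the gas phase stands at 13.2 kcal/mol below the complex of the two partners; C5-C3 is 1.73 Å long (bond order 0.85), N9-C7 is 1.84 Å long (0.76).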